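We begin at the reactant end of the path, with the ring closed and every bond as drawn. The step on the board is `CO[C@H:1]1[CH2:7][C:6](C(F)(F)F)=[N:8]1>>CO/[CH:1]=[N:8]/[C:6](C(F)(F)F)=[CH2:7]`. As drawn, from left to right, this step is a four-electron ring opening of a 1-azetine. The reactant `CO[C@H:1]1[CH2:7][C:6](C(F)(F)F)=[N:8]1` is a four-membered ring. We walk round it by label. C1 carries the methoxy group and a hydrogen, and it is bonded to C7 and to N8. C7 is a methylene carbon, joined to C1 and to C6. C6 carries the trifluoromethyl group and is doubly bonded to N8.

The product `[CH2:7]=[C:6](/[N:8]=[CH:1]/OC)C(F)(F)F` is an open chain. C1 still carries the methoxy group and is now doubly bonded to N8; N8 is singly bonded to C6; C6 still carries the trifluoromethyl group and is doubly bonded to C7, a methylene end. Reading across the arrow, C7-C1 breaks. C7-C6 rises to a double bond and N8-C1 rises to a double bond. C6-N8 drops to a single bond. The drawing leaves open how the energy runs along the path.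

For everything from the calculation, the level is B3LYP-D3(BJ)/def2-SVP in the gas phase and the energies are given in electronic energy, unless something else is named; a barrier is counted from the minimum at the reactant end of the path. For the bonds along the way, charges are IAO charges and bond orders are Wiberg bond orders in the IAO basis. We look to C7-C1: 24% into the stretch of the path in which the bonds change, the electronic energy at B3LYP-D3(BJ)/def2-SVP in the gas phase stands at 16.1 kcal/mol above the minimum at the reactant end of the path; C7-C1 is 1.88 Å long (bond order 0.75).

Where does the transition state lie? The transition state lies at 41% of the stretch of the path in which the bonds change. How high is the transition state? The climb comes out as a 20.0 kcal/mol barrier in electronic energy above the minimum at the reactant end of the path at B3LYP-D3(BJ)/def2-SVP in the gas phase. Right beside it stands a 22.9 kcal/mol barrier in electronic energy above the minimum at the reactant end of the path at ωB97M-V/def2-TZVP//B3LYP-D3(BJ)/def2-SVP in the gas phase. How far has the bond change come at the transition state? Judged by how far the bond change has come at the transition state, 45% (under 40% early, over 60% late), the transition state is central; the per cent of the stretch says where it lies on the way, which is another measure. At what point does C7-C1 pass the middle of its change? C7-C1 reaches half of its change at 44% of the stretch of the path in which the bonds change. The path runs in one stage.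

We return to C7-C1 once more: 100% into the stretch of the path in which the bonds change, the electronic energy at B3LYP-D3(BJ)/def2-SVP in the gas phase stands at 1.1 kcal/mol below the minimum at the reactant end of the path; C7-C1 is 2.50 Å long (bond order 0.10). At 100% of that stretch the path is not yet at its end: the energy there lies 21.5 kcal/mol above the minimum at the product end of the path. For the whole step the calculation gives a -22.6 kcal/mol reaction energy in electronic energy between the minima at the two ends of the path at B3LYP-D3(BJ)/def2-SVP in the gas phase.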